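I start with what is drawn. `[CH2:5]=[CH:4][CH:8]=[O:1]` is a chain of four reacting atoms, a methylene end at C5, then C4, C8 and the carbonyl oxygen O1. Nothing but hydrogen sits on its carbons. `C1C[CH:2]=[CH:3]1` is a four-membered ring, and C2 and C3 carry its double bond, each next to a ring methylene. C5-C3 forms and O1-C2 forms. C4-C8 rises to a double bond. C5-C4, C8-O1 and C3-C2 each drop to a single bond. The product `C1=CO[C@@H]2CC[C@@H]2C1` has a six-membered ring with oxygen in it, fused to the four-membered one. The reacting atoms form a ring of six atoms at the transition state, and its shape is endo.

What would one say from the structures alone? The forecaster reasoned that neither partner carries a group that helps the electronic match, so the climb should be ordinary. It thought that the small ring would ease the climb somewhat as its two alkene carbons become tetrahedral. The forecaster expected heat to be released from trading two pi bonds for two sigma bonds. It reasoned that the new bond to oxygen would be weaker than a carbon-carbon bond and would trim the gain, a mistaken premise, since the two kinds of single bond are typically about equally strong and the cost lies in losing the strong carbonyl pi bond. It thought that the fused four-membered ring would take back part of the relief.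

I need a convention for the energies: unless something else is named, an energy here is an electronic energy at ωB97M-V/def2-TZVP on geometries from B3LYP-D3(BJ)/def2-SVP in the gas phase, and a barrier is counted from the separated molecules. For the saddle point I get a barrier of 20.1 kcal/mol in electronic energy above the separated molecules at ωB97M-V/def2-TZVP//B3LYP-D3(BJ)/def2-SVP in the gas phase. The blind forecast of 24.0 kcal/mol for the barrier in electronic energy above the separated molecules at ωB97M-V/def2-TZVP//B3LYP-D3(BJ)/def2-SVP in the gas phase came out 3.9 kcal/mol too high. On the energy of the product side, the blind forecast of -28.0 kcal/mol for the reaction energy in electronic energy between the separate, relaxed molecules of the two sides at ωB97M-V/def2-TZVP//B3LYP-D3(BJ)/def2-SVP in the gas phase came out 8.0 kcal/mol too high.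

Now I change the kind of energy, one step at a time. For the vibrations at rest, going from electronic energy to electronic energy with zero-point energy at B3LYP-D3(BJ)/def2-SVP in the gas phase raises the barrier, counted from the separated molecules, by 2.0 kcal/mol. The enthalpy of activation is the enthalpy of the saddle point minus that of the starting molecules, thermal terms included. I find that going from electronic energy to enthalpy at B3LYP-D3(BJ)/def2-SVP in the gas phase moves the barrier, counted from the separated molecules, by 0.9 kcal/mol, which counts as about the same. Next, going from electronic energy to free energy (harmonic, 1 atm) at B3LYP-D3(BJ)/def2-SVP in the gas phase raises the barrier, counted from the separated molecules, by 14.3 kcal/mol. With the other handling of the soft vibrations, going from electronic energy to free energy (low modes after Grimme, 1 atm) at B3LYP-D3(BJ)/def2-SVP in the gas phase raises the barrier, counted from the separated molecules, by 14.5 kcal/mol. I finish with the other standard state, where the calculation has a barrier of 32.6 kcal/mol in free energy (harmonic, 1 M) above the separated molecules at ωB97M-V/def2-TZVP//B3LYP-D3(BJ)/def2-SVP in the gas phase.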